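In `O=[N+]([O-])/[CH:5]=[CH:9]/[CH2:4][O:2][CH:8]=[CH2:1]` the reacting atoms make up an open chain. C1 is a terminal methylene carbon, joined by a double bond to C8, and C8 carries the ether oxygen O2. O2 is bonded to the methylene carbon C4, C4 to C9, and C9 by a double bond to C5, which bears the nitro group. The two chain ends, C1 and C5, are unconnected in the reactant. In the product `O=[N+]([O-])[C@@H:5]([CH2:1][CH:8]=[O:2])[CH:9]=[CH2:4]` they are connected, and C5 now carries the nitro group, a vinyl group and the chain that leads to an aldehyde.

The bond changes can be read from the two drawings. C1-C5 forms. O2-C4 breaks. C8-O2 rises to a double bond, and so does C4-C9. C1-C8 drops to a single bond, as does C9-C5. All six changes belong to the same step, and at the saddle point the reacting atoms form a ring of six atoms in a chair shape. The saddle point and the minima on both sides were optimised at B3LYP-D3(BJ)/def2-SVP in the gas phase; the other levels discussed below are single points on those structures.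

What remains open is a matter of numbers. How high is the barrier of this step, and by how much does the value differ when the energy is evaluated at another level? On conventions, what follows is electronic energy at B3LYP-D3(BJ)/def2-SVP in the gas phase wherever nothing else is named, with each barrier counted from the reactant at its lowest located minimum.

The shifts are taken one level at a time. For this saddle point the calculation finds that, in electronic energy in the gas phase, the change from B3LYP-D3(BJ)/def2-SVP to M06-2X/6-311+G(d,p)//B3LYP-D3(BJ)/def2-SVP raises the barrier, counted from the reactant at its lowest located minimum, by 5.2 kcal/mol. For the remaining level, in electronic energy in the gas phase, the change from B3LYP-D3(BJ)/def2-SVP to ωB97X-D/6-311+G(d,p)//B3LYP-D3(BJ)/def2-SVP raises the barrier, counted from the reactant at its lowest located minimum, by 5.0 kcal/mol.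

The barriers themselves come in the same order of levels: keeping the structures of the saddle point and of the minima on both sides as B3LYP-D3(BJ)/def2-SVP gave them, the barrier in electronic energy above the reactant at its lowest located minimum in the gas phase is 30.0 kcal/mol at B3LYP-D3(BJ)/def2-SVP, 35.2 kcal/mol at M06-2X/6-311+G(d,p) and 34.9 kcal/mol at ωB97X-D/6-311+G(d,p).

The reaction energies are a separate matter. The geometry's own level yields a reaction energy in electronic energy between the separate, relaxed molecules of the two sides at B3LYP-D3(BJ)/def2-SVP in the gas phase that comes to -16.1 kcal/mol. Next stands a reaction energy in electronic energy between the separate, relaxed molecules of the two sides at M06-2X/6-311+G(d,p)//B3LYP-D3(BJ)/def2-SVP in the gas phase that comes to -16.5 kcal/mol. The series closes with a reaction energy in electronic energy between the separate, relaxed molecules of the two sides at ωB97X-D/6-311+G(d,p)//B3LYP-D3(BJ)/def2-SVP in the gas phase that comes to -18.2 kcal/mol.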